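`C[C@@H:4]1[CH2:8][C:5]([N+](=O)[O-])=[N:3]1>>C/[CH:4]=[N:3]\[C:5]([N+](=O)[O-])=[CH2:8]`

`C[C@@H:4]1[CH2:8][C:5](CC#N)=[N:3]1>>C/[CH:4]=[N:3]\[C:5](CC#N)=[CH2:8]`

Taken from left to right as drawn, the one reaction is a four-electron ring opening of a 1-azetine and so is the other.

The single change between the two reactions is the group on C5: the nitro member carries a nitro group there, the cyanomethyl member a cyanomethyl group. On the left-hand side of each stands a four-membered ring of C4, C8, C5 and N3, with a double bond between C5 and N3 and a methyl group on C4. On the right-hand side of each stands an open chain: C8 is a methylene end on C5, C5 is joined to N3, and N3 to C4. In both members the C8-C4 bond is lost and the ring is gone. C8-C5 rises to a double bond, N3-C4 rises to a double bond, and C5-N3 drops to a single bond. The changed group sits directly on C5, an atom whose bonds change, on both sides. In the nitro member its nitrogen is bonded to C5; in the cyanomethyl member its methylene carbon is, with the cyano group one carbon out.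

Two reaction energies within 1.0 kcal/mol of each other are too close to call; otherwise the more negative one is named as the lower; a reaction energy is, for both members, the difference between the reactant and the product, each at its lowest located minimum, left-hand side subtracted from right-hand side; gas phase and electronic energy are common to the four reaction energies; structures are not part of the comparison: reactants and products are those optimised at B3LYP-D3(BJ)/def2-SVP for both levels.

The reaction energies at M06-2X/def2-TZVP are -5.8 kcal/mol (the nitro member) and -3.7 kcal/mol (the cyanomethyl member); the nitro member's reaction energy is the lower of the two, by 2.1 kcal/mol.

At ωB97M-V/def2-TZVP the nitro member shows a reaction energy of -4.0 kcal/mol, the cyanomethyl member one of -1.9 kcal/mol: a difference of 2.1 kcal/mol, and the nitro member lies lower.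

The difference, the cyanomethyl member's reaction energy less the nitro member's, is itself a reaction energy: that of a formal exchange, the cyanomethyl member's reaction run forwards and the nitro member's run backwards.

The shifts from M06-2X/def2-TZVP to ωB97M-V/def2-TZVP are +1.8 kcal/mol (the nitro member) and +1.8 kcal/mol (the cyanomethyl member); the difference is +2.1 kcal/mol both times: unchanged to the tenth.

The count for this class covers 399 pairs built from 336 reactions: a reaction energy shifts by 2.1 kcal/mol in the median, a difference by 0.2 kcal/mol (sizes only); eight in ten differences change by 0.6 kcal/mol at most; a lower member is named at M06-2X/def2-TZVP in 296 pairs; at ωB97M-V/def2-TZVP that member stays lower in 273, gives way in none, and the call is too close in 23; this pair is part of that count.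

If the pair is a new one of this class, take the difference at ωB97M-V/def2-TZVP to be its value at M06-2X/def2-TZVP: within 0.6 kcal/mol of that value eight times out of ten; of the 296 ranked pairs the ranking survives in 273; one reaction energy alone shifts by 2.1 kcal/mol in the median, at least double the 0.2 kcal/mol of a difference; what is measured is the change of level, not the error of either level.

In this pair the difference is the same to the tenth at both settings, within the rule's 0.6 kcal/mol; at M06-2X/def2-TZVP as at ωB97M-V/def2-TZVP, the lower reaction energy belongs to the nitro member.

How often such an estimate holds was counted on some computed cases of the class; for further cases it may hold less often.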